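`C[n:5]1[n:6][c:1](-c2cccc(F)c2)[o:2][c:8]1=O`

Let us begin with what sits around the reacting atoms. The ring on the board has five atoms. N5 carries the methyl group and is bonded to N6 and to the carbonyl carbon C8. C8 is also bonded to O2, and O2 is bonded to C1, which carries the phenyl ring with its one fluorine and is joined to N6. Here is the step as drawn: `C[n:5]1[n:6][c:1](-c2cccc(F)c2)[o:2][c:8]1=O>>C[N-:5][N+:6]#[C:1]c1cccc(F)c1.O=[C:8]=[O:2]`.

As drawn, from left to right, this step is a loss of carbon dioxide from a 1,3,4-oxadiazol-2(3H)-one to a nitrile imine.

Two bonds break, C1-O2 and N5-C8. C8 departs with O2 and the carbonyl oxygen. That leaves C1, N6 and N5 as an open chain, with a positive charge drawn on N6 and a negative charge on N5. C1-N6 is drawn as a triple bond on the product side.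

How high is the saddle point of this step? And what becomes of that height when we change the kind of energy, or the point from which we count?

Energies are given in electronic energy at ωB97M-V/def2-TZVP//B3LYP-D3(BJ)/def2-SVP in the gas phase, unless something else is named, and a barrier is counted from the reactant at its lowest located minimum. For this step the calculation finds a 61.9 kcal/mol barrier in electronic energy above the reactant at its lowest located minimum at ωB97M-V/def2-TZVP//B3LYP-D3(BJ)/def2-SVP in the gas phase.

Now we walk through the kinds of energy, one at a time. Next on the board goes a 58.7 kcal/mol barrier in electronic energy with zero-point energy above the reactant at its lowest located minimum at ωB97M-V/def2-TZVP//B3LYP-D3(BJ)/def2-SVP in the gas phase.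

The enthalpy of activation is the heat taken up at constant pressure in going from the reactant to the saddle point. For this step we write down a 59.4 kcal/mol barrier in enthalpy above the reactant at its lowest located minimum at ωB97M-V/def2-TZVP//B3LYP-D3(BJ)/def2-SVP in the gas phase.

Free energy comes next, and the harmonic treatment gives a 56.5 kcal/mol barrier in free energy (harmonic, 1 atm) above the reactant at its lowest located minimum at ωB97M-V/def2-TZVP//B3LYP-D3(BJ)/def2-SVP in the gas phase. Then the low modes get their own treatment, which gives a 57.5 kcal/mol barrier in free energy (low modes after Grimme, 1 atm) above the reactant at its lowest located minimum at ωB97M-V/def2-TZVP//B3LYP-D3(BJ)/def2-SVP in the gas phase.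

The standard state is our last move among the kinds of energy. The harmonic count now stands at a 56.5 kcal/mol barrier in free energy (harmonic, 1 M) above the reactant at its lowest located minimum at ωB97M-V/def2-TZVP//B3LYP-D3(BJ)/def2-SVP in the gas phase. The other count stands at a 57.5 kcal/mol barrier in free energy (low modes after Grimme, 1 M) above the reactant at its lowest located minimum at ωB97M-V/def2-TZVP//B3LYP-D3(BJ)/def2-SVP in the gas phase.

From where do we count? Up to now our zero has been the reactant at its lowest located minimum. The path has a minimum of its own at the reactant end, and from that point we have a 61.8 kcal/mol barrier in electronic energy above the minimum at the reactant end of the path at ωB97M-V/def2-TZVP//B3LYP-D3(BJ)/def2-SVP in the gas phase.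

And where does the step lead? The step carries a reaction energy in electronic energy between the minima at the two ends of the path at ωB97M-V/def2-TZVP//B3LYP-D3(BJ)/def2-SVP in the gas phase that comes to 49.2 kcal/mol. It also carries a reaction energy in electronic energy between the minima at the two ends of the path at B3LYP-D3(BJ)/def2-SVP in the gas phase that comes to 43.0 kcal/mol.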